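`Clc1c2c(nc(n1)[C:1](=[CH2:6])OCC)n(cn2)Cc1ccccc1.C[CH:2]C`

The bonds at issue are C6-C2 and C6-C1, in the step `Clc1c2c(nc(n1)[C:1](=[CH2:6])OCC)n(cn2)Cc1ccccc1.C[CH:2]C>>[CH2:6]([C:1](OCC)c1nc2n(cnc2c(n1)Cl)Cc1ccccc1)[CH:2](C)C`. What happens here is an addition of a carbon radical to the unsubstituted end of a vinyl arene. C6-C2 forms: it is the one new bond, joining the methylene carbon C6 of the substrate to the radical carbon C2 of the isopropyl radical. No bond breaks as drawn, and C6-C1 turns into a single bond. What sits on the reacting atoms? C6 carries two hydrogens, and C2 carries two methyl groups and one hydrogen. C1, the other alkene carbon, carries an ethoxy group and a purine ring bearing chlorine and a benzyl group. In the product C1 is the radical carbon, bonded to those two groups and to C6.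

How close must C2 come to C6 at the transition state, and how much has the double bond stretched there? The double bond of the substrate comes out with a C6-C1 length of 1.33 Å at the reactant end of the path. The calculation locates C6-C2 measuring 2.39 Å in the transition state, alongside C6-C1 measuring 1.35 Å in the transition structure. The new single bond and its neighbour then show C6-C2 measuring 1.54 Å at the path's end, next to C6-C1 measuring 1.49 Å at the product end of the path.

What the ethoxy group and the ring on C1 contribute to the energy of the step stays an open question in a single case. For the energies, barriers count from the two partners' complex, as gas-phase electronic energy. Both geometries and energies stem from a neural network potential named OrbMol v2. How high is the climb to this saddle point? The addition costs a barrier of 5.9 kcal/mol. And where does the step stand once the new bond exists? The calculation returns a reaction energy of -32.9 kcal/mol, between the two end minima. The start is one located arrangement of the partners, in one conformer, which need not be the lowest. The potential approximates ωB97M-V with def2-TZVPD.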